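How far along its path does the saddle point of this step lie, and where does that stand among the steps of its class? Start with the groups on the reactant `C1=C(c2ccco2)CN=N[C@H]1c1ccccc1`, a six-membered ring of four carbon atoms and two nitrogen atoms. With its labels it reads `c1ccc([C@H:3]2[CH:1]=[C:6](c3ccco3)[CH2:8][N:5]=[N:9]2)cc1`. C3 bears a phenyl group and one hydrogen and is bonded to N9. C8 is a methylene carbon with two hydrogens and no other group, and it is bonded to N5. N5 and N9 are joined by a double bond and carry no substituent. Between C3 and C8 run C1 and C6, joined by the ring's carbon-carbon double bond. C1 bears one hydrogen and stands next to C3. C6 bears a furyl group, attached through the furan carbon next to the furan oxygen, and stands next to C8. So each of the two carbons bonded to nitrogen sits next to one end of that double bond, the phenyl group sits directly on one of them, and the furyl group sits one atom along from the other.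

The whole change as drawn is `c1ccc([C@H:3]2[CH:1]=[C:6](c3ccco3)[CH2:8][N:5]=[N:9]2)cc1>>c1ccc(/[CH:3]=[CH:1]\[C:6](c2ccco2)=[CH2:8])cc1.[N:5]#[N:9]`. As drawn, from left to right, this step is a retro-Diels-Alder loss of dinitrogen from a 3,6-dihydropyridazine to a diene.

Two bonds break, both in the ring: C8-N5 and C3-N9. Nothing new is joined: each remaining change is a change of order between atoms that are already bonded. C1-C3 rises to a double bond, and C8-C6 rises to a double bond. C6-C1 drops to a single bond. N9-N5, a double bond in the reactant, becomes the triple bond of dinitrogen, `[N:5]#[N:9]`. The organic product `[CH2:8]=[C:6](/[CH:1]=[CH:3]\c1ccccc1)c1ccco1` is an open chain of four carbons running C8, C6, C1, C3. C8 is its terminal methylene, the furyl group stays on C6, and the phenyl group stays on C3. The two quantities to look at are the progress of C8-N5 and C3-N9 at the saddle point and the place of that progress among the steps of the class.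

A bond's progress is the share made of its change in Wiberg bond order from end to end of the path; the energies, electronic, in the gas phase, at B3LYP-D3(BJ)/def2-SVP, count from the minimum at the reactant end of the path. 9.2 kcal/mol is the barrier, -33.2 kcal/mol the reaction energy. The saddle point in numbers: C8-N5 1.68 Å (bond order 0.70) and C3-N9 2.01 Å (bond order 0.47). The 274 steps of its class, computed alike, have a median of 38% for how far the two breaking bonds have come at the saddle point, and eight of ten lie between 35% and 41%; here it is 38% on the mean: this step lies inside that span. Of these steps the half with a reaction energy of -31.5 kcal/mol or under has its saddle points at a median of 38%, the other half at 39%: within a point of each other: in this class the two halves do not part; this step is of the more downhill half. Its class beside two others computed alike, in the order of their median reaction energies; each gives that median and the median of how far the bonds have come at the saddle points: this step's class, 274 steps: -31.5 kcal/mol, 38%; a transfer of two hydrogens from an amine borane to an imine, 36 steps: -19.1 kcal/mol, 38%; a [2+2] cycloreversion of a beta-lactone to a ketene and a carbonyl compound, 143 steps: +25.4 kcal/mol, 62%. On a next step of this step's class allow for 3 points to either side of the class's median: eight of ten or more of its steps lie within that.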